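`COC[C:4]#[N+:5][CH2-:6].c1coc([C:1]#[N:2])n1`

One group changes between our two reactions: the group on C1 of the nitrile, oxazol-2-yl in `c1coc([C:1]#[N:2])n1` and trifluoromethyl in `FC(F)(F)[C:1]#[N:2]`. Let us look at the two groups on the board. The oxazol-2-yl group is a five-membered ring, joined to C1 through the ring carbon that stands between the ring oxygen and the ring nitrogen. The trifluoromethyl group is a single carbon that carries three fluorines. Everything else stays put: the other partner in both members is `COC[C:4]#[N+:5][CH2-:6]`, with the methoxymethyl group on C4, a triple bond from C4 to N5, and a methylene end at C6 attached to N5.

Now we draw the oxazol-2-yl reaction in full, `COC[C:4]#[N+:5][CH2-:6].c1coc([C:1]#[N:2])n1>>COC[C:4]1=[N:5][CH2:6][N:2]=[C:1]1c1ncco1`, and the trifluoromethyl one beside it, `COC[C:4]#[N+:5][CH2-:6].FC(F)(F)[C:1]#[N:2]>>COC[C:4]1=[N:5][CH2:6][N:2]=[C:1]1C(F)(F)F`. Two bonds form, C4-C1 and C6-N2. C1-N2 and C4-N5 are each drawn triple on the left and double on the right. The product `COCC1=NCN=C1c1ncco1` holds a new five-membered ring, and its trifluoromethyl counterpart, `COCC1=NCN=C1C(F)(F)F`, holds one too.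

So where does the change sit? The group stands directly on C1, an atom that takes a new bond, and N2, the neighbour of C1, takes the other one. That leaves us with some open questions. How high is the barrier with each group? What happens at C4-C1, the new bond on the carbon that carries the group? What happens then at C6-N2, at the far end of the nitrile? And where does each reaction end?

We begin with the barrier, and with our convention for the board: unless something else is named, an energy here is an electronic energy at ωB97M-V/def2-TZVP on geometries from B3LYP-D3(BJ)/def2-SVP in the gas phase and a barrier is counted from the separated molecules. Going through the two members in turn, from the trifluoromethyl member to the oxazol-2-yl member the barrier in electronic energy above the separated molecules at ωB97M-V/def2-TZVP//B3LYP-D3(BJ)/def2-SVP in the gas phase goes up by 3.3 kcal/mol, from -1.4 kcal/mol to 1.9 kcal/mol.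

Next come the two saddle points, and for these we need one more convention: bond orders are Wiberg bond orders in the IAO basis, at B3LYP-D3(BJ)/def2-SVP. We take C4-C1, then C6-N2, and then the average over the pair. How far has each bond come in each member, and how evenly do the two change? The two members are about the same in the mean share of their change in bond order that the two forming bonds have made, the share of its change in bond order that C4-C1 has made, the share of its change in bond order that C6-N2 has made and the synchronicity, all at the transition state. Where on the path does each saddle point stand? The transition state is early in both members.

Now we go to the far end of the path, to the two ring products. The reaction energy in electronic energy between the separate, relaxed molecules of the two sides at ωB97M-V/def2-TZVP//B3LYP-D3(BJ)/def2-SVP in the gas phase for the oxazol-2-yl member, -70.3 kcal/mol, is higher than that for the trifluoromethyl member, -73.7 kcal/mol.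

A closing line on the board returns to the barriers: the barrier in electronic energy above the separated molecules at B3LYP-D3(BJ)/def2-SVP in the gas phase for the oxazol-2-yl member, -1.4 kcal/mol, is higher than that for the trifluoromethyl member, -5.2 kcal/mol.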